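On the board we have a furan ring bearing a methoxy group and an aldehyde whose carbonyl carbon hangs on a cyclopropyl ring: `CO[c:3]1o[cH:8][cH:9][cH:2]1.C1CC1[CH:1]=[O:4]>>CO[C@:3]12O[C@H:8]([CH:9]=[CH:2]1)[C@@H:1](C1CC1)[O:4]2`. As drawn, the product is a bicyclic orthoester in which two bonds form, C8-C1 and C3-O4. Partner A is `CO[c:3]1[cH:2][cH:9][cH:8]o1`, which bears C2, C3, C8 and C9, and partner B is `[O:4]=[CH:1]C1CC1`, which bears C1 and O4. In the calculation the reactant end of the path is one complex in which the two partners lie side by side.

Atom by atom, the IAO charge, at B3LYP-D3(BJ)/def2-SVP, in e at the reactant end of the path, then at the transition state, then at the product end: C8 -0.03, 0.02, 0.07; C9 -0.19, -0.13, -0.16; C2 -0.26, -0.19, -0.16; C3 0.38, 0.48, 0.55; C1 0.27, 0.15, 0.09; O4 -0.40, -0.55, -0.43.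

O4 is the carbonyl oxygen of partner B, and in the product it is a ring oxygen between C1 and C3; of the three places it is at the transition state that O4 is most negative: by 0.15 e against the reactant end of the path, by 0.12 e against the product end. C3 is the furan carbon that carries the methoxy group and sits beside the ring oxygen, and the largest shift toward positive charge among the labelled atoms on the way to the transition state is C3's: 0.10 e.

The Wiberg bond orders (IAO basis, at B3LYP-D3(BJ)/def2-SVP) of the bonds that change, again at the reactant end of the path, the transition state and the product end: C8-C1 0.01, 0.61, 0.93; C3-O4 0.01, 0.26, 0.86; C9-C2 1.25, 1.63, 1.91; C8-C9 1.64, 1.18, 0.99; C2-C3 1.53, 1.18, 0.96; C1-O4 1.87, 1.33, 0.95.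

C8 is the unsubstituted furan carbon next to the ring oxygen, and C1 is the aldehyde carbon bearing the cyclopropyl group; of the bonds that form or break, C8-C1, which forms, has come furthest at the transition state, 65% of its change in bond order, and C3-O4, which forms, least, 30%. The reacting atoms close a ring of six atoms at the exo transition state, and both molecules are bent out of their resting shapes there: to reach its shape at the transition state partner A needs 27.3 kcal/mol of electronic energy and partner B 23.1 kcal/mol at B3LYP-D3(BJ)/def2-SVP in the gas phase: the larger part of the distortion is partner A's. Against that cost, for the furan ring and the carbonyl group held together, we find an electronic interaction energy of -33.2 kcal/mol between the two distorted partners at the transition state at B3LYP-D3(BJ)/def2-SVP in the gas phase.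

Added up over the changing bonds that end at one atom, the Wiberg orders at the reactant end of the path, at the transition state and at the product end come to: O4 (C3-O4 and C1-O4): 1.88, 1.59, 1.81, lowest at the transition state; C3 (C3-O4 and C2-C3): 1.54, 1.44, 1.82, lowest at the transition state.

Where a labelled atom with two or more changing bonds is more negative at the transition state than at either end of the path, the sum of these bonds' orders is lowest at the transition state, by 0.10 or more against both ends, in 95 of every 100 such atoms in the steps computed for this set as this one was, neither lowest nor highest by that much in 5, and highest in 0; O4 belongs to the 95 with the lowest sum at the transition state.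

For the approach of the aldehyde group to the furan ring, the computed climb is a barrier in electronic energy above the separated molecules at ωB97M-V/def2-TZVP//B3LYP-D3(BJ)/def2-SVP in the gas phase that comes to 18.6 kcal/mol.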